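What does the step `N#Cc1cccc([C@@H:4]2[CH2:3][C:1](=O)[O:5]2)c1>>N#Cc1cccc([CH:4]=[CH2:3])c1.O=[C:1]=[O:5]` do at its labelled atoms, and where does it stand within its class?

Two bonds have to break, C3-C1 and C4-O5, and no bond forms between atoms that were apart. As drawn, from left to right, this step is a loss of carbon dioxide from a beta-lactone ([2+2] cycloreversion to an alkene).

The reactant is a four-membered lactone with one aryl substituent. Its ring consists of the carbonyl carbon C1, the methylene carbon C3, the methine carbon C4 and the ring oxygen O5. C4 is a stereocentre: it bears one hydrogen and a benzene ring, and that ring has a cyano group meta to C4. On the product side stand two separate molecules. One is the alkene `[CH2:3]=[CH:4]c1cccc(C#N)c1`, a styrene with the cyano group in the meta position, in which C3-C4 rises to a double bond. C3 is its methylene end, C4 is the vinyl carbon joined to the benzene ring, and C4 is no stereocentre here. The other molecule is carbon dioxide, `O=[C:1]=[O:5]`, in which O5-C1 rises to a double bond. C1 now carries two double bonds to oxygen and has no bond to carbon.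

A reaction energy is the difference between the separate, relaxed molecules of the two sides; the energies are electronic, in the gas phase; only the level of the energy changes: the geometries are those of B3LYP-D3(BJ)/def2-SVP. This step's reaction energy reads -15.4 kcal/mol at B3LYP/def2-SVP and -11.9 kcal/mol at B3LYP-D3(BJ)/def2-SVP: the reaction energy shifts by +3.5 kcal/mol. Within the class, over 172 counted steps, the median shift is +4.2 kcal/mol and eight of ten fall between +3.4 kcal/mol and +4.8 kcal/mol; this step is among those counted and lies inside that span. For a further step of this class, the class's rule gives its reaction energy at B3LYP-D3(BJ)/def2-SVP as the one at B3LYP/def2-SVP plus 4.2 kcal/mol, give or take 0.8 kcal/mol (how far the span above reaches from its median); such a margin covers the move from one level to the other and says nothing of the error left at the second. This step by the rule: -15.4 kcal/mol plus 4.2 kcal/mol comes to -11.2 kcal/mol, against -11.9 kcal/mol at B3LYP-D3(BJ)/def2-SVP; 0.7 kcal/mol apart, inside the margin.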